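You asked what moves in this step, and the answer starts with what stays the same on both sides: the fused imidazole and thiadiazole core with its methyl and fluorophenyl groups, the ring ligand on the metal, and the chelate that carries the sulfonyl group. Here is the step: `Cc1nn2c([CH:1]=[O:4])c(-c3ccc(F)cc3)nc2s1.[RuH:5]<-1<-2<-3<-4<-56(<-[c]7([cH]1[c]2([cH]5[c]4(C)[cH]73)C)C)<-[NH2:6]CC[N]6S(=O)(c1ccc(cc1)C)=O>>Cc1nn2c([CH2:1][OH:4])c(-c3ccc(F)cc3)nc2s1.[Ru:5]<-1<-2<-3<-4<-56(<-[cH]7[c]5([cH]1[c]2(C)[cH]4[c]37C)C)[N](S(=O)(=O)c1ccc(cc1)C)CC[NH:6]6`. Both energies and geometries are those of the neural network potential OrbMol v2. Now read the left side of the drawing, beginning at the metal. At the start Ru5 bears mesitylene and a tosylated ethylenediamine. H5 sits directly on Ru5, H6 sits on N6, and N6 is bonded to Ru5, which places both hydrogens on neighbouring atoms. On the other partner, C1 is an aldehyde carbon bonded to O4, and it hangs on the imidazole ring, beside the carbon that bears the fluorophenyl group. By the drawing, C1-H5 and O4-H6 form while Ru5-H5 and N6-H6 break. The change drawn is a transfer of two hydrogens, one from ruthenium and one from nitrogen, to a carbonyl group.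

The drawing leaves some questions open. Do the partners stay together? Where does the aromatic ring on C1 sit relative to the metal's ring ligand? How far has each hydrogen travelled at the top of the path? Does anything stop on the way?

Start before the step. The two drawn molecules lie together as one complex at the start and at the end. In the arrangement computed, the aromatic ring on C1 points away from the ring ligand of Ru5. Bond lengths at the start and the end are left out, as too few were checked.

Now take the top of the path. At the saddle point the hydride lies nearer to carbon than to the metal but still bridges both, and the proton is on the move. C1-H5 is 1.23 Å in the transition structure, and Ru5-H5 is 1.95 Å at the saddle point. N6-H6 is 1.09 Å at the transition state, and O4-H6 is 1.49 Å in the transition state. At the saddle point O4-C1 measures 1.32 Å, and Ru5-N6 reads 2.10 Å in the transition structure. The angle Ru5-H5-C1 is 126° in the transition state, and the angle N6-H6-O4 is 158° at the transition state.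

After the step, N6 sits on Ru5 with its other hydrogen, and the sulfonyl nitrogen stays on the metal as well. The path runs through to the alcohol, and it is less sure that no ion pair, with the hydride alone moved, lies on the way behind a saddle point of its own.

That leaves the energies. OrbMol v2 aims to copy ωB97M-V/def2-TZVPD, and a small network trained at that level on like steps corrected its electronic energies. Here is how to read what follows. Counting starts at the starting minimum, in gas-phase electronic energy. The path passes over a saddle point 17.4 kcal/mol above the start. One conformer and arrangement of the partners was followed, and a lower one may exist. The same path carries an activation barrier of 15.8 kcal/mol for the way back. The second minimum sits 1.6 kcal/mol above the first. Zero-point energy is missing from the electronic energies, while a hydrogen moves in this step.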